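`CC(C)C/[C:5](=[CH:3]/[C:6](C)=[O:7])[CH3:8]`

On the drawn alkene, C5 carries a methyl group, C8, and an isobutyl group, while C3 carries one hydrogen and an acetyl group, whose carbonyl carbon is C6 and whose oxygen is O7. The reaction as drawn is `CC(C)C/[C:5](=[CH:3]/[C:6](C)=[O:7])[CH3:8]>>CC(C)C[C:5](/[CH:3]=[C:6](/C)[OH:7])=[CH2:8]`. The step drawn here, read from left to right, is a [1,5] sigmatropic shift of hydrogen from a methyl group, cis to the carbonyl group, to the oxygen of an enone or enal, giving a dienol. The starting molecule is an open-chain ketone, with its carbon-carbon double bond between C5 and C3 conjugated to the carbonyl group. The product is a dienol with a hydroxyl group on C6 and a methylene end at C8. H8 starts as one of the three hydrogens on C8. The chain from C8 through C5, C3 and C6 to O7 has five atoms, and H8 moves from one end of it to the other. The H8-C8 bond breaks and the H8-O7 bond forms, as H8 passes from carbon to oxygen. C8-C5 rises to a double bond and C5-C3 drops to a single bond. C3-C6 rises to a double bond and C6-O7 drops to a single bond. All barriers rest on electronic energies from B3LYP-D3(BJ)/def2-SVP; the geometries are those optimised in the gas phase, and a solvent model enters by single-point energies on them; every barrier is taken from the reactant at its lowest located minimum. This step has a barrier of 27.5 kcal/mol in the gas phase and one of 28.9 kcal/mol in a conductor-like polarizable continuum model of acetonitrile; the shift with the change of medium is +1.4 kcal/mol. Across the 169 steps counted in this class, the median shift of the barrier is +1.1 kcal/mol; eight of ten lie between +0.7 kcal/mol and +1.5 kcal/mol; this step belongs to those counted and lies within that span. When a further step of the class is taken up, the class's rule gives that step's barrier in the conductor-like model of acetonitrile as the one in the gas phase plus 1.1 kcal/mol; the margin that goes with the estimate is 0.4 kcal/mol, the farthest that the span runs from its median; the margin is on the shift alone, not on how true the continuum model is. Carried out on this step, the rule gives 27.5 kcal/mol plus 1.1 kcal/mol, that is 28.6 kcal/mol; computed in the conductor-like model of acetonitrile, the barrier is 28.9 kcal/mol; the two lie 0.3 kcal/mol apart, inside the margin; the barrier in the gas phase, left as it is, lies 1.4 kcal/mol from the value computed in the conductor-like model of acetonitrile.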